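A: The forecaster saw the structures, the bonds that change, the level and the medium. It saw no number of the calculation: no energy, no distance, no bond order. The step in front of it was this: `CS[C@@H]1C[C@H:9]2[C:8](=O)[O:7][C@@H:3]1[CH:1]=[CH:4]2>>O=[C:8]=[O:7].CS[C@@H]1C[CH:9]=[CH:4][CH:1]=[CH:3]1`

B: Read the left side for me. What does the drawing hold?

A: The left side has a six-membered carbocycle carrying a thiomethyl group, a methylene carbon and one double bond. That double bond joins C1 and C4. C9 and C3 are also linked through an ester bridge, with C8 bonded to C9 and O7 bonded to C3.

As drawn, from left to right, this step is a retro-Diels-Alder loss of carbon dioxide from the bicyclic adduct of a 2-pyrone and an alkene.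

B: Which bonds change as drawn?

A: C9-C8 and C3-O7 break. C9-C4 rises to a double bond, and so does C1-C3, while C4-C1 drops to a single bond. O7-C8 rises to a double bond. The bridge leaves as carbon dioxide, and the six-membered ring ends up with two conjugated double bonds.

B: What did the forecaster make of the height of the climb?

A: The forecaster reasoned that two sigma bonds would have to break with only partial compensation from the forming pi system. It concluded that this cost would set the barrier.

B: And the position of the transition state along the path?

A: The forecaster expected the step to release a moderate amount of energy. It expected both breaking bonds to need a large stretch. It concluded that the transition state would be central.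

B: Did it commit itself on the two bonds one by one?

A: The forecaster judged that each breaking bond would have its own stretched length at the saddle point. It guessed one length for C9-C8 and another for C3-O7.

B: Then on to the calculation. On what footing are its energies given?

A: The setting, unless another is named: electronic energy, ωB97M-V/def2-TZVP//B3LYP-D3(BJ)/def2-SVP, the gas phase, with a barrier measured from the minimum at the reactant end of the path. The calculation arrives at a barrier that comes to 36.1 kcal/mol in electronic energy above the minimum at the reactant end of the path at ωB97M-V/def2-TZVP//B3LYP-D3(BJ)/def2-SVP in the gas phase. The blind forecast of 33.0 kcal/mol for the barrier in electronic energy above the minimum at the reactant end of the path at ωB97M-V/def2-TZVP//B3LYP-D3(BJ)/def2-SVP in the gas phase lies 3.1 kcal/mol under the calculated value.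

B: And the overall step?

A: For the loss of carbon dioxide the computed profile has a -7.7 kcal/mol reaction energy in electronic energy between the minima at the two ends of the path at ωB97M-V/def2-TZVP//B3LYP-D3(BJ)/def2-SVP in the gas phase.

B: Now the carbon-carbon bond of the bridge.

A: The optimised structures have a C9-C8 distance of 1.53 Å at the reactant end of the path and then a C9-C8 distance of 1.76 Å at the transition state. The forecast of 2.30 Å for C9-C8 is 0.54 Å longer than the calculated value.

B: The carbon-oxygen bond?

A: In the calculation it goes from a C3-O7 distance of 1.45 Å at the reactant end of the path to a C3-O7 distance of 2.21 Å at the transition state. The forecast of 2.15 Å for C3-O7 is 0.06 Å shorter than the calculated value and counts as a hit.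

B: What motion carries the molecule over the saddle point?

A: The saddle point has a single imaginary frequency of 467i cm-1. Of the stretching of the two breaking bonds in the imaginary mode, C9-C8 makes up 60%. Of the stretching of the two breaking bonds in the imaginary mode, C3-O7 makes up 40%. The path runs in one stage.

B: How far has each bond come at that point?

A: Bond orders are Wiberg bond orders in the IAO basis and charges are IAO charges, at B3LYP-D3(BJ)/def2-SVP. The bond order of C9-C8 at the transition state, 0.62, is larger than that of C3-O7, 0.25. Within the ring the structure shows a bond order of 1.25 for C9-C4 at the transition state, a bond order of 1.40 for C1-C3 and a bond order of 1.47 for C4-C1. The departing unit has a bond order of 1.49 for O7-C8.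

B: What do the charges at the carbon-oxygen bond do?

A: On the oxygen the calculation has -0.34 e on O7 at the reactant end of the path and then -0.45 e on O7 at the transition state. Its partner carbon has 0.07 e on C3 at the reactant end of the path and then 0.04 e on C3 at the transition state.

B: And the progress of the two breaking bonds?

A: C9-C8 has made 34% of its change in bond order, while C3-O7 has made 72% of its change in bond order. The two breaking bonds have made 53% of their change in bond order on average.

B: Where does that leave the saddle point along the path?

A: The blind forecast that the transition state would be central holds: the saddle point is central.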